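A forecaster seeing only the structures would look first at the ketone. The step as drawn is `[BH3-:5][NH3+:7].C[C:9](Cc1ccco1)=[O:4]>>[BH2:5][NH2:7].C[C@@H:9](Cc1ccco1)[OH:4]`. As drawn, from left to right, this step is a transfer of two hydrogens from an amine borane to a carbonyl group. Partner A is `[BH3-:5][NH3+:7]`, which bears N7, B5, H5 and H7, and partner B is `C[C:9](=[O:4])Cc1ccco1`, which bears O4 and C9. In partner A, boron bears H5 and nitrogen bears H7. In partner B, C9 is double-bonded to O4 and carries a methyl group and a methylene, and a furan ring stands on that methylene. Reading the labels, H7-O4 and H5-C9 form, H7-N7 and B5-H5 break, and C9-O4 drops to a single bond.

The forecaster reasoned that the methylene would keep the furan ring from offering much electronic help. It judged that the carbonyl group would behave like that of an ordinary dialkyl ketone. Such a ketone was thought to be moderately electrophilic. The forecaster argued that the hydride transfer from boron would run ahead of the proton transfer from nitrogen, because negative charge developing on O4 should finally pull the proton across. The forecaster pictured H5-C9 well on its way at the transition state. It reasoned that H7-N7 would be modestly stretched, with the proton still largely on nitrogen. The forecaster concluded that the transition state would sit near the middle of the path. It argued that C9 should have pyramidalized considerably and that H7-O4 should still be far from formed. The forecaster assumed that the mild inductive pull of the furanylmethyl group would lower the barrier only slightly below that of a simple ketone.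

The calculation finds a saddle point with a single imaginary frequency of 773i cm-1. Along the path the bonds change in one stage. The motion across that saddle point can be divided among the four bonds that form or break. H5-C9 makes up 37% of the stretching of the four forming and breaking bonds in the imaginary mode, and H7-O4 makes up 29% of the stretching of the four forming and breaking bonds in the imaginary mode. H7-N7 makes up 19% of the stretching of the four forming and breaking bonds in the imaginary mode, and B5-H5 makes up 15% of the stretching of the four forming and breaking bonds in the imaginary mode.

The two hydrogens can now be followed one at a time, H5 between boron and carbon and H7 between nitrogen and oxygen. For the hydrogen on boron, the path shows B5-H5 measuring 1.23 Å at the reactant end of the path and B5-H5 measuring 1.37 Å at the transition state. On the carbon side it shows H5-C9 measuring 1.11 Å at the product end of the path and H5-C9 measuring 1.38 Å at the transition state. The forecast of 1.45 Å for H5-C9 was 0.07 Å too long, which counts as a hit. For the hydrogen on nitrogen, the path shows H7-N7 measuring 1.03 Å at the reactant end of the path and H7-N7 measuring 1.15 Å at the transition state. The forecast of 1.15 Å for H7-N7 was exactly right, which counts as a hit. On the oxygen side it shows H7-O4 measuring 0.97 Å at the product end of the path and H7-O4 measuring 1.36 Å at the transition state.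

Bond orders reach the heavy-atom bonds as well. The bond orders are of Wiberg's kind, in the IAO basis and the charges are IAO charges, at B3LYP-D3(BJ)/def2-SVP. The hydrogen H5 is bound with a B5-H5 bond order of 0.51 at the transition state and an H5-C9 bond order of 0.42. The hydrogen H7 is bound with an H7-N7 bond order of 0.59 and an H7-O4 bond order of 0.30. The heavy atoms show a C9-O4 bond order of 1.35 and a B5-N7 bond order of 0.92. B5-H5 has made 48% of its change in bond order, and H5-C9 has made 45% of its change in bond order. H7-N7 has made 31% of its change in bond order, and H7-O4 has made 32% of its change in bond order. The four forming and breaking bonds have made 39% of their change in bond order on average. As for the place of the saddle point on the path, the blind forecast that the transition state would be central does not hold: the transition state is early.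

Charge can be followed on the partners and on single atoms. Partner A has given up 0.26 e of charge at the transition state, and partner B has taken up 0.26 e of charge at the transition state. Boron carries a charge of -0.35 e on B5 at the reactant end of the path and a charge of -0.16 e on B5 at the transition state. The carbonyl carbon carries a charge of 0.42 e on C9 at the reactant end of the path and a charge of 0.32 e on C9 at the transition state.

The energy of the step is the remaining question. For all that comes next, energies are given in electronic energy at ωB97M-V/def2-TZVP//B3LYP-D3(BJ)/def2-SVP in the gas phase, unless something else is named, and a barrier is counted from the separated molecules. The cost of the saddle point can be split by partner. Partner A needs 21.0 kcal/mol of electronic energy to distort partner A into its transition-state shape at B3LYP-D3(BJ)/def2-SVP in the gas phase. Partner B needs 18.2 kcal/mol of electronic energy to distort partner B into its transition-state shape at B3LYP-D3(BJ)/def2-SVP in the gas phase. Against these stands an electronic interaction energy of -41.1 kcal/mol between the two distorted partners at the transition state at B3LYP-D3(BJ)/def2-SVP in the gas phase. Across the whole step the calculation gives a reaction energy of -21.3 kcal/mol in electronic energy between the separate, relaxed molecules of the two sides at ωB97M-V/def2-TZVP//B3LYP-D3(BJ)/def2-SVP in the gas phase. The barrier in electronic energy above the separated molecules in the gas phase, always with the saddle point and the minima on both sides as optimised at B3LYP-D3(BJ)/def2-SVP, comes to 2.7 kcal/mol at B3LYP-D3(BJ)/def2-TZVP, 3.1 kcal/mol at ωB97X-D/6-311+G(d,p) and 4.8 kcal/mol at ωB97M-V/def2-TZVP. The blind forecast of 23.0 kcal/mol for the barrier in electronic energy above the separated molecules at ωB97M-V/def2-TZVP//B3LYP-D3(BJ)/def2-SVP in the gas phase was 18.2 kcal/mol too high.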